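`C/[C:6](c1cccc([N+](=O)[O-])c1)=[S+:8]\[O-:5].FC(F)(F)[C:9]#[CH:1]>>C[C@:6]1(c2cccc([N+](=O)[O-])c2)[S:8][O:5][C:9](C(F)(F)F)=[CH:1]1`

`C/[C:6](C1CCCC1)=[S+:8]\[O-:5].FC(F)(F)[C:9]#[CH:1]>>C[C@:6]1(C2CCCC2)[S:8][O:5][C:9](C(F)(F)F)=[CH:1]1`

The pair shown is made of two reactions of a single class: from left to right as drawn, a 1,3-dipolar cycloaddition of a sulfine (a thiocarbonyl oxide) to an alkyne each time.

The single change between the two reactions is the group on C6: a 3-nitrophenyl group in the 3-nitrophenyl member, a cyclopentyl group in the cyclopentyl member. The left-hand side of each reaction holds two separate molecules. One is the sulfine, in which C6 carries a methyl group and the varied group and is doubly bonded to S8; S8 bears a formal positive charge, and O5, attached to S8, a formal negative charge. The other is the alkyne, identical in both members, with a triple bond between C1 and C9, a hydrogen on C1 and a trifluoromethyl group on C9. The right-hand side of each reaction holds one molecule, with a five-membered ring of C6, C1, C9, O5 and S8. The bonds that this molecule has and the left-hand side lacks are C6-C1 and O5-C9. No bond drawn on the left-hand side is gone entirely. C6-S8 drops to a single bond, C1-C9 is drawn as a double bond on the right-hand side, and the formal charges on S8 and O5 are gone. On both sides the varied group is bonded directly to C6, an atom whose bonds change. In the 3-nitrophenyl member the nitro group stands further off, on the ring carbon two bonds from the carbon attached to C6.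

For both members the reaction energy is taken between the separate, relaxed molecules of the two sides, right-hand side less left-hand side; the four reaction energies are electronic energies, computed for the gas phase; two reaction energies within 1.0 kcal/mol of each other are too close to call; otherwise the more negative one is named as the lower; the same structures, those optimised at B3LYP-D3(BJ)/def2-SVP, are used at both levels. The 3-nitrophenyl member's reaction energy at B3LYP/def2-SVP amounts to -54.1 kcal/mol, the cyclopentyl member's to -57.7 kcal/mol: the cyclopentyl member is lower in reaction energy by 3.6 kcal/mol. For the reaction energy at B3LYP-D3(BJ)/def2-SVP the calculation returns -61.4 kcal/mol for the 3-nitrophenyl member and -65.9 kcal/mol for the cyclopentyl member; the cyclopentyl member's reaction energy is the lower of the two, by 4.5 kcal/mol. Run the cyclopentyl member's reaction forwards and the 3-nitrophenyl member's backwards, on paper: the energy of that exchange is the cyclopentyl member's reaction energy less the 3-nitrophenyl member's. On going from B3LYP/def2-SVP to B3LYP-D3(BJ)/def2-SVP the reaction energy of the 3-nitrophenyl member shifts by -7.3 kcal/mol, the one of the cyclopentyl member by -8.2 kcal/mol; the difference between the two changes by 0.9 kcal/mol, from -3.6 kcal/mol to -4.5 kcal/mol. For this class the count runs over 566 pairs, which draw on 461 reactions: this change of level shifts a reaction energy by 8.4 kcal/mol and the difference within a pair by 0.7 kcal/mol, median sizes; in eight pairs out of ten the difference changes by at most 1.3 kcal/mol; a lower member can be named at B3LYP/def2-SVP in 429 pairs: at B3LYP-D3(BJ)/def2-SVP the same member is lower in 390, the other in 1, and the call is too close in 38; this pair is part of that count. For a pair of the class that was not counted, take the difference as it stands at B3LYP/def2-SVP and use that value at B3LYP-D3(BJ)/def2-SVP: eight pairs out of ten stay within 1.3 kcal/mol; in 390 of the 429 ranked pairs the lower member stays the same; one reaction energy alone shifts by 8.4 kcal/mol in the median, at least double the 0.7 kcal/mol of a difference; agreement between the two settings is counted; the accuracy of either level is a separate matter. For this pair the rule is off by 0.9 kcal/mol, a miss within the 1.3 kcal/mol that covers eight pairs in ten; and the cyclopentyl member keeps the lower reaction energy from B3LYP/def2-SVP to B3LYP-D3(BJ)/def2-SVP.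

How often such an estimate holds was counted on some computed cases of the class; for further cases it may hold less often.

The def2-SVP basis is too small for the bonds of oxidised sulfur. With the geometries unchanged, a better level, ωB97M-V/def2-TZVP, gives reaction energies of -52.4 kcal/mol for the 3-nitrophenyl member and -54.9 kcal/mol for the cyclopentyl member.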